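Let's start with what the forecaster could see: the drawn structures, the bonds marked to change, the level, the medium and the question asked, and no number from any calculation. Let's put the step on the board, `CO[C:2]1=[C:6](c2ccccn2)[CH2:1][N:8]=[N:9][CH2:5]1>>CO[C:2]([C:6](c1ccccn1)=[CH2:1])=[CH2:5].[N:8]#[N:9]`. As drawn, from left to right, this step is a retro-Diels-Alder loss of dinitrogen from a 3,6-dihydropyridazine to a diene.

We count around the reactant ring and find six atoms: C2, C6, C1, N8, N9 and C5. The methoxy group sits on C2 and the pyridyl group on C6, so the ring alkene carries both substituents. C1 is the methylene bonded to C6 and N8, and C5 is the methylene bonded to C2 and N9. On the way to the products C1-N8 and C5-N9 break, C1-C6 and C2-C5 each rise to a double bond, and C6-C2 drops to a single bond. The two nitrogens leave as dinitrogen, and the diene stays behind on the right of the arrow.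

What would someone make of this with only a pencil? The forecaster reasoned that the step should be strongly exergonic because the nitrogen-nitrogen double bond would become a triple bond and the diene would gain conjugation. From that driving force it expected an early transition state. The forecaster pictured both breaking bonds as links from a methylene carbon to an azo nitrogen. It expected the two to stretch to nearly the same extent. The forecaster judged the carbon-nitrogen bonds to be reasonably strong. It expected the donating methoxy group and the conjugation of the forming diene to ease the climb somewhat.

Now we turn to the calculation and take the breaking bonds in turn. We begin with C1-N8 at 1.49 Å at the reactant end of the path and arrive at C1-N8 at 1.70 Å at the transition state. The forecast of 2.15 Å for C1-N8 is 0.45 Å longer than the calculated value. Across the ring, on the methoxy side, the computed structures have C5-N9 at 1.51 Å at the reactant end of the path and then C5-N9 at 1.98 Å at the transition state. For that bond, the forecast of 2.05 Å for C5-N9 is 0.07 Å longer than the calculated value and counts as a hit.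

What about bond orders and charges? Bond orders are Wiberg bond orders in the IAO basis and charges are IAO charges, at B3LYP-D3(BJ)/def2-SVP. The saddle point carries a C1-N8 bond order of 0.68 at the transition state and a C5-N9 bond order of 0.51. In the carbon skeleton it has a C1-C6 bond order of 1.20, a C2-C5 bond order of 1.30 and a C6-C2 bond order of 1.40. Between the two nitrogens stands an N9-N8 bond order of 2.35. For the charges we set the two ends of the climb side by side. The methylene carbon on the pyridyl side goes from -0.18 e on C1 at the reactant end of the path to -0.18 e on C1 at the transition state, and its partner on the methoxy side goes from -0.21 e on C5 at the reactant end of the path to -0.30 e on C5 at the transition state. The nitrogens go from -0.09 e on N8 at the reactant end of the path to -0.04 e on N8 at the transition state and from -0.10 e on N9 at the reactant end of the path to -0.07 e on N9 at the transition state.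

How far along has each breaking bond come? C1-N8 has covered 30% of the way to its product bond order, and C5-N9 has covered 46% of the way to its product bond order. On average the two breaking bonds stand at 38% of their change in bond order. The path runs in one stage. And the place of the saddle point on the path? The blind forecast that the transition state would be early holds: the saddle point is early.

That leaves the energies. Unless something else is named, an energy here is a free energy (low modes after Grimme, 1 atm) at ωB97M-V/def2-TZVP on geometries from B3LYP-D3(BJ)/def2-SVP in the gas phase, and a barrier is counted from the minimum at the reactant end of the path. Over the whole step the calculation arrives at a reaction energy of -45.8 kcal/mol in free energy (low modes after Grimme, 1 atm) between the minima at the two ends of the path at ωB97M-V/def2-TZVP//B3LYP-D3(BJ)/def2-SVP in the gas phase. For the climb to the saddle point, the barrier in free energy (low modes after Grimme, 1 atm) above the minimum at the reactant end of the path in the gas phase, always with the saddle point and the minima on both sides as optimised at B3LYP-D3(BJ)/def2-SVP, comes to 9.1 kcal/mol at B3LYP-D3(BJ)/def2-SVP, 7.4 kcal/mol at B3LYP-D3(BJ)/def2-TZVP, 11.2 kcal/mol at M06-2X/def2-TZVP, 13.2 kcal/mol at ωB97X-D/6-311+G(d,p) and 12.3 kcal/mol at ωB97M-V/def2-TZVP. The blind forecast of 29.0 kcal/mol for the barrier in free energy (low modes after Grimme, 1 atm) above the minimum at the reactant end of the path at ωB97M-V/def2-TZVP//B3LYP-D3(BJ)/def2-SVP in the gas phase lies 16.7 kcal/mol over the calculated value.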